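The reaction as drawn is `CC(C)[C@@H]1[C@@]2(C([C@H](CC1)C)=CC(C2)=O)[OH:6].O=[C:1]([n+:7]1ccc(N2CCCC2)cc1)C(C)C.[O-:2]C(=O)C(C)C>>[C@H]1(C)CC[C@H](C(C)C)[C@]2(CC(=O)C=C21)[O:6][C:1](=O)C(C)C.CC(C)C(=O)[OH:2].c1[n:7]ccc(N2CCCC2)c1`. The substrate has a five-membered ring fused to a six-membered ring. O6 is its hydroxyl oxygen, and the ring carbon that carries O6 has three carbon neighbours and no hydrogen: a methylene group, a carbon of the ring double bond, and the ring carbon with the isopropyl group. C1 is a carbonyl carbon with an isopropyl group on it and N7, the positively charged ring nitrogen of the isobutyryl pyrrolidinopyridinium, as its other neighbour. The pyrrolidine ring stands para to N7. O2 belongs to the isobutyrate, which carries the negative charge. The change drawn is an acyl transfer from an acyl pyridinium ion to an alcohol, with a carboxylate taking the proton.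

O6-C1 forms, H6-O2 forms, C1-N7 breaks and O6-H6 breaks. What has to be known? At the saddle point, is C1 bonded to O6, to N7, or to both? Does H6 sit on O6 or on O2 there? The optimised transition state has O6-C1 measuring 1.78 Å and H6-O2 at 1.00 Å and C1-N7 at 1.58 Å and O6-H6 at 1.67 Å. What are these lengths to be held against? For the bonds that break, the comparison is C1-N7 at 1.46 Å at the reactant end of the path and O6-H6 at 1.00 Å at the path's start. For the bonds that form, the comparison is O6-C1 at 1.34 Å at the product end and H6-O2 at 0.99 Å in the path's last minimum.

How much bonding do the distances at the saddle point carry? For this question, Wiberg bond orders were taken from GFN2-xTB. Around H6 the answer is a bond order of 0.75 for H6-O2 in the transition structure beside a bond order of 0.08 for O6-H6. Around C1 there are a bond order of 0.50 for O6-C1 and a bond order of 0.74 for C1-N7.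

Now the energies: the measure is gas-phase electronic energy, from the path's first minimum; at the reactant end the molecules form one complex. The structures and energies were obtained with a neural network potential, OrbMol v2. The potential was trained to match ωB97M-V with def2-TZVPD. A small network taught on like steps at the potential's target DFT level adjusted the electronic energies and left the geometries unchanged. How high is the saddle point, and where do the products lie? The calculation gives an activation barrier of 19.7 kcal/mol. For the products there is a reaction energy of -10.4 kcal/mol from start to end of the path, the products staying together as one complex. Just one starting arrangement and conformer of the partners was followed. Electronic energies hold no zero-point energy, and a hydrogen moves in this step. A hydrogen bond that is not drawn joins the former H6 to a carbonyl oxygen (one bond from C1) at the end. At the end of this path the pyridine has left the carbon; a shallow tetrahedral adduct on the way is not ruled out at the reference level.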